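`CC(C)(C)[CH2:2]/[CH:8]=[CH:7]\[CH:6]=[CH2:4]`

Student: If I quote a barrier for this hydrogen shift, how far does the number depend on the level I name?

Tutor: Start with the bonds. H2-C2 breaks and H2-C4 forms: the hydrogen leaves the carbon that carries the tert-butyl group and arrives at the methylene end of the diene. Here is the step written out with its labels: `CC(C)(C)[CH2:2]/[CH:8]=[CH:7]\[CH:6]=[CH2:4]>>CC(C)(C)/[CH:2]=[CH:8]/[CH:7]=[CH:6]\[CH3:4]`. In the reactant `[CH2:4]=[CH:6]/[CH:7]=[CH:8]\[CH2:2]C(C)(C)C` the double bonds are drawn at C8-C7 and C6-C4. Each of them drops to a single bond. In the product `[CH3:4]/[CH:6]=[CH:7]\[CH:8]=[CH:2]\C(C)(C)C` the double bonds are drawn at C2-C8 and C7-C6, and each of those rises to a double bond. C4 ends as a methyl group, and C2 is now an alkene carbon next to the tert-butyl group.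

The saddle point and the minima on both sides were optimised at B3LYP-D3(BJ)/def2-SVP; every other level named below is a single point on those geometries. Two questions are open. How high is the barrier at the geometry's own level? What does each of the other levels give for it, and for the reaction energy?

A convention comes before any number: energies are given in electronic energy at B3LYP-D3(BJ)/def2-SVP in the gas phase, unless something else is named, and a barrier is counted from the reactant at its lowest located minimum. For the hydrogen transfer the calculation finds a barrier in electronic energy above the reactant at its lowest located minimum at B3LYP-D3(BJ)/def2-SVP in the gas phase that comes to 35.4 kcal/mol. Between reactant and product there is a reaction energy of -2.4 kcal/mol in electronic energy between the separate, relaxed molecules of the two sides at B3LYP-D3(BJ)/def2-SVP in the gas phase.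

Now the other levels, one name at a time. The next one yields a barrier in electronic energy above the reactant at its lowest located minimum at B3LYP/6-31G(d)//B3LYP-D3(BJ)/def2-SVP in the gas phase that comes to 37.1 kcal/mol. Against the starting level, going from B3LYP-D3(BJ)/def2-SVP to B3LYP/6-31G(d)//B3LYP-D3(BJ)/def2-SVP, in electronic energy in the gas phase, raises the barrier, counted from the reactant at its lowest located minimum, by 1.8 kcal/mol. Its companion value for the two sides is a reaction energy of -4.1 kcal/mol in electronic energy between the separate, relaxed molecules of the two sides at B3LYP/6-31G(d)//B3LYP-D3(BJ)/def2-SVP in the gas phase.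

Then come the three levels with the other basis set. One of them has a barrier in electronic energy above the reactant at its lowest located minimum at M06-2X/def2-TZVP//B3LYP-D3(BJ)/def2-SVP in the gas phase that comes to 38.9 kcal/mol. As for the difference, going from B3LYP-D3(BJ)/def2-SVP to M06-2X/def2-TZVP//B3LYP-D3(BJ)/def2-SVP, in electronic energy in the gas phase, raises the barrier, counted from the reactant at its lowest located minimum, by 3.5 kcal/mol. Another returns a barrier in electronic energy above the reactant at its lowest located minimum at ωB97X-D/def2-TZVP//B3LYP-D3(BJ)/def2-SVP in the gas phase that comes to 38.6 kcal/mol, and going from B3LYP-D3(BJ)/def2-SVP to ωB97X-D/def2-TZVP//B3LYP-D3(BJ)/def2-SVP, in electronic energy in the gas phase, raises the barrier, counted from the reactant at its lowest located minimum, by 3.3 kcal/mol. The remaining level comes with a barrier in electronic energy above the reactant at its lowest located minimum at ωB97M-V/def2-TZVP//B3LYP-D3(BJ)/def2-SVP in the gas phase that comes to 38.8 kcal/mol. Here going from B3LYP-D3(BJ)/def2-SVP to ωB97M-V/def2-TZVP//B3LYP-D3(BJ)/def2-SVP, in electronic energy in the gas phase, raises the barrier, counted from the reactant at its lowest located minimum, by 3.4 kcal/mol.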